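Which bonds have to be made and which broken in `COc1cccc([C:4]#[N+:7][N-:2][C:1](C2CC2)=[O:8])c1>>COc1cccc(-[c:4]2[n:7][n:2][c:1](C3CC3)[o:8]2)c1`? Reading the two sides, C4-O8 forms. Every pair of atoms bonded on the left stays bonded on the right. C1-O8 drops to a single bond, and N2-C1 gains double-bond character. C4-N7 is drawn triple on the left and stands in the ring on the right. C1 carries the cyclopropyl ring on both sides, and C4 carries the methoxyphenyl ring. The product has a five-membered ring. The step drawn here, read from left to right, is a ring closure of an N-acyl nitrile imine to a 1,3,4-oxadiazole.

What has to be known next is the cost of that closure, and a barrier is always a barrier at some level, so the level has to be named. The saddle point and the minima on both sides were optimised at B3LYP-D3(BJ)/def2-SVP in the gas phase. Every other level here is a single point on those structures. How high is the barrier at the level of the geometry? What does each other level give? And how far does each of those values stand from the one at the geometry's own level?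

Unless something else is named, an energy here is an electronic energy at B3LYP-D3(BJ)/def2-SVP in the gas phase and a barrier is counted from the reactant at its lowest located minimum. Closing the ring takes a 7.0 kcal/mol barrier at B3LYP-D3(BJ)/def2-SVP in the gas phase, in electronic energy, above the reactant at its lowest located minimum. What does B3LYP/def2-SVP give? The ring closure comes with an 8.4 kcal/mol barrier at B3LYP/def2-SVP//B3LYP-D3(BJ)/def2-SVP in the gas phase, in electronic energy, above the reactant at its lowest located minimum. And PBE0-D3(BJ)/def2-TZVP, which differs in both functional and basis set? Computed on those structures, the step has a 7.1 kcal/mol barrier at PBE0-D3(BJ)/def2-TZVP//B3LYP-D3(BJ)/def2-SVP in the gas phase, in electronic energy, above the reactant at its lowest located minimum.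

Now the other end of the step: what separates the product from the reactant? The calculation assigns the closure a reaction energy of -30.3 kcal/mol at B3LYP-D3(BJ)/def2-SVP in the gas phase, in electronic energy, between the reactant and the product, each at its lowest located minimum. The next level brings a reaction energy of -29.3 kcal/mol at B3LYP/def2-SVP//B3LYP-D3(BJ)/def2-SVP in the gas phase, in electronic energy, between the reactant and the product, each at its lowest located minimum. The remaining one brings a reaction energy of -35.3 kcal/mol at PBE0-D3(BJ)/def2-TZVP//B3LYP-D3(BJ)/def2-SVP in the gas phase, in electronic energy, between the reactant and the product, each at its lowest located minimum.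

That leaves the third question, level against level, taken in the same order. In electronic energy in the gas phase, the change from B3LYP-D3(BJ)/def2-SVP to B3LYP/def2-SVP//B3LYP-D3(BJ)/def2-SVP raises the barrier, counted from the reactant at its lowest located minimum, by 1.4 kcal/mol. For the remaining level, in electronic energy in the gas phase, the change from B3LYP-D3(BJ)/def2-SVP to PBE0-D3(BJ)/def2-TZVP//B3LYP-D3(BJ)/def2-SVP moves the barrier, counted from the reactant at its lowest located minimum, by 0.1 kcal/mol: the two values count as about the same.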